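One group separates the two reactants: `C[C:9]#[N+:6][CH-:1][C:8](C(C)=O)=[C:4](C)[CH3:3]` carries an acetyl group on C8, and `C[C:9]#[N+:6][CH-:1][C:8](Oc1ccccc1)=[C:4](C)[CH3:3]` carries a phenoxy group on the same atom. The rest of the two molecules is identical. A methyl-bearing C9 is triply bonded to the cationic N6, N6 is joined to the anionic C1, and C1 is joined to C8. C8 is doubly bonded to C4, which holds two methyl groups, and C3 is the carbon of one of them. The step, drawn here for the acetyl member, is `CC(=O)[C:8]([CH-:1][N+:6]#[C:9]C)=[C:4](C)[CH3:3]>>CC(=O)/[C:8](=[CH:1]/[N:6]=[CH:9]/C)[C:4](C)=[CH2:3]`. H3 leaves C3 and lands on C9, and the phenoxy member undergoes the same shift. H3-C9 forms and H3-C3 breaks in the same step, while C3-C4 and C8-C1 each rise to a double bond, C4-C8 drops to a single bond and N6-C9 drops from a triple to a double bond. The varied group stands on C8, which keeps its neighbours and is bonded to neither C3 nor C9. What does the exchange of phenoxy for acetyl do to the barrier, how does the transfer of H3 look at each transition state, and where does each step end?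

For the energies that follow, unless the sentence names something else, read every energy as electronic energy at ωB97M-V/def2-TZVP on geometries from B3LYP-D3(BJ)/def2-SVP in the gas phase and every barrier as measured from the reactant at its lowest located minimum. On the barrier itself, going from the phenoxy member to the acetyl member lowers the barrier in electronic energy above the reactant at its lowest located minimum at ωB97M-V/def2-TZVP//B3LYP-D3(BJ)/def2-SVP in the gas phase by 3.6 kcal/mol, from 15.9 kcal/mol to 12.3 kcal/mol.

Turning to the bonds, the bond orders are of Wiberg's kind, in the IAO basis, at B3LYP-D3(BJ)/def2-SVP. At each transition state, how long are H3-C9 and H3-C3, and which of the two has come further? Starting with the acetyl member, H3-C9 at the transition state of the acetyl member, 1.47 Å, is longer than H3-C3, 1.28 Å, and at the transition state of the acetyl member, H3-C3 and H3-C9 are about equally far along. Turning to the phenoxy member, H3-C9 at the transition state of the phenoxy member, 1.45 Å, is longer than H3-C3, 1.29 Å, and H3-C3 and H3-C9 are about equally far along at the transition state of the phenoxy member. Set side by side, the two members are about the same in the H3-C9 distance, the H3-C3 distance, the mean share of their change in bond order that the two forming and breaking bonds have made and the synchronicity, all at the transition state.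

Each step ends at a product with a methylene end at C3 and the former H3 on C9. For that end point, the reaction energy in electronic energy between the reactant and the product, each at its lowest located minimum at ωB97M-V/def2-TZVP//B3LYP-D3(BJ)/def2-SVP in the gas phase for the phenoxy member, -25.8 kcal/mol, is higher than that for the acetyl member, -28.1 kcal/mol. The barriers also stand side by side at the level of the geometries: the barrier in electronic energy above the reactant at its lowest located minimum at B3LYP-D3(BJ)/def2-SVP in the gas phase for the acetyl member, 8.6 kcal/mol, is lower than that for the phenoxy member, 13.4 kcal/mol.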